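In `[CH2:7]=[O+:5][O-:9].Fc1cccc([CH:8]=[CH2:4])c1>>Fc1cccc([C@H:8]2[O:9][O:5][CH2:7][CH2:4]2)c1` a 3-fluorophenyl group sits on C8, one end of the alkene, and C4 at the other end is a plain methylene end. In `[CH2:7]=[O+:5][O-:9].CN(C)C(=O)[CH:8]=[CH2:4]>>CN(C)C(=O)[C@H:8]1[O:9][O:5][CH2:7][CH2:4]1` the same position holds a dimethylcarbamoyl group, and nothing else in the pair is altered. The molecule `[CH2:7]=[O+:5][O-:9]` brings C7 and O9 in both members. C7-C4 and O9-C8 are the two new bonds. C7-O5 drops to a single bond and C4-C8 drops to a single bond. The products `Fc1cccc([C@@H]2CCOO2)c1` and `CN(C)C(=O)[C@@H]1CCOO1` each hold a five-membered ring with two adjacent oxygens. The group that varies stands directly on a reacting atom.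

What should that one change do? The forecaster reasoned that the carbon-carbon bond would run ahead of the carbon-oxygen bond. That would leave diffuse positive and radical character on C8. The forecaster concluded that the group on C8 would decide the barrier. The aryl ring should spread such character through its pi system, and the meta fluorine should weaken that only slightly. The amide carbonyl should disfavour positive charge on C8, and the forecaster judged the amide a weaker pi partner. The forecaster expected the 3-fluorophenyl member to have the lower barrier, and it guessed the size of the gap too.

Barriers are counted from the separated molecules; unless something else is named they are given in electronic energy, in the gas phase, at ωB97M-V/def2-TZVP//B3LYP-D3(BJ)/def2-SVP. The blind forecast that the 3-fluorophenyl member would have the lower barrier does not hold: the barrier in electronic energy above the separated molecules at ωB97M-V/def2-TZVP//B3LYP-D3(BJ)/def2-SVP in the gas phase for the dimethylcarbamoyl member, -7.4 kcal/mol, is lower than that for the 3-fluorophenyl member, -3.7 kcal/mol. On the size of the gap, the blind forecast of 2.0 kcal/mol for the gap by which the 3-fluorophenyl member would lie below the other, both barriers taken in electronic energy above the separated molecules at ωB97M-V/def2-TZVP//B3LYP-D3(BJ)/def2-SVP in the gas phase, came out 5.7 kcal/mol too large.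

How far apart do the two members stand? In the calculation, the barrier in electronic energy above the separated molecules at ωB97M-V/def2-TZVP//B3LYP-D3(BJ)/def2-SVP in the gas phase of the 3-fluorophenyl member lies 3.7 kcal/mol above that of the dimethylcarbamoyl member.

What do the two transition states look like at the position that was changed? By bond order is meant the Wiberg bond order in the IAO basis, by charge the IAO charge, at B3LYP-D3(BJ)/def2-SVP. The group stands on C8, and the bond to ask about is O9-C8. O9-C8 at the transition state of the 3-fluorophenyl member, 2.54 Å, is longer than that bond at the transition state of the dimethylcarbamoyl member, 2.49 Å.

And the other new bond, with the atoms of the molecule that adds? The two members are about the same in the C7-C4 distance, the charge on C7 and the charge on O9, all at the transition state.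

What charge sits on the two carbons of the alkene? The charge on C8 at the transition state of the 3-fluorophenyl member, -0.07 e, is more positive than that at the transition state of the dimethylcarbamoyl member, -0.13 e, and the charge on C4 at the transition state of the dimethylcarbamoyl member, -0.28 e, is more positive than that at the transition state of the 3-fluorophenyl member, -0.31 e.

How far along the path does each saddle point stand? The transition state is early in both members.

Where does the step end? In both members it ends at the ring. The reaction energy in electronic energy between the separate, relaxed molecules of the two sides at ωB97M-V/def2-TZVP//B3LYP-D3(BJ)/def2-SVP in the gas phase for the dimethylcarbamoyl member, -72.0 kcal/mol, is lower than that for the 3-fluorophenyl member, -70.3 kcal/mol.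

The last question is how far the barrier gap hangs on the method. The barrier in electronic energy above the separated molecules at B3LYP-D3(BJ)/def2-SVP in the gas phase for the dimethylcarbamoyl member, -10.1 kcal/mol, is lower than that for the 3-fluorophenyl member, -6.6 kcal/mol.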